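Notes on the pair; start with the drawings. The nitrile oxide `CC(C)[C:5]#[N+:1][O-:3]` carries an isopropyl group on C5, and O3 is its other reacting end. The alkene of the methyl member, `C/[CH:2]=[CH:9]/C`, has one methyl group on C2 and one on C9. The alkene of the methoxy member, `C/[CH:9]=[CH:2]/OC`, keeps the methyl group on C9 and has a methoxy group on C2. That is the one change, and it stands directly on an atom that receives a new bond. C5-C2 forms, O3-C9 forms, C2-C9 drops to a single bond, C5-N1 drops to a double bond, and the reacting atoms make a ring of five at the transition state. The drawn products are `CC(C)C1=NO[C@H](C)[C@H]1C` and `CO[C@H]1C(C(C)C)=NO[C@@H]1C`.

From the structures one would expect the methoxy group to raise the highest filled orbital of the alkene. The forecaster reasoned that this stronger interaction with the empty orbital of the dipole should help in either orientation. The forecaster argued that joining C5 to the methoxy-bearing carbon would be the poorer match and would forfeit part of that advantage. The forecaster concluded that the general activation would still outweigh the mismatch and that the methoxy member would have the lower barrier. The forecaster guessed a size for that gap as well.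

Unless something else is named, an energy here is an electronic energy at ωB97M-V/def2-TZVP on geometries from B3LYP-D3(BJ)/def2-SVP in the gas phase, and a barrier is counted from the separated molecules. The blind forecast that the methoxy member would have the lower barrier does not hold: the barrier in electronic energy above the separated molecules at ωB97M-V/def2-TZVP//B3LYP-D3(BJ)/def2-SVP in the gas phase for the methyl member, 14.6 kcal/mol, is lower than that for the methoxy member, 17.0 kcal/mol. On the size of the gap, the blind forecast of 1.5 kcal/mol for the gap by which the methoxy member would lie below the other, both barriers taken in electronic energy above the separated molecules at ωB97M-V/def2-TZVP//B3LYP-D3(BJ)/def2-SVP in the gas phase, came out 3.9 kcal/mol too large. Going from one member to the other, the barrier in electronic energy above the separated molecules at ωB97M-V/def2-TZVP//B3LYP-D3(BJ)/def2-SVP in the gas phase of the methoxy member lies 2.4 kcal/mol above that of the methyl member.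

Now the two transition states. By bond order is meant the Wiberg bond order in the IAO basis, by charge the IAO charge, at B3LYP-D3(BJ)/def2-SVP. The methoxy group stands on C2. At that atom, the charge on C2 at the transition state of the methoxy member, 0.04 e, is more positive than that at the transition state of the methyl member, -0.15 e. Next comes the other alkene carbon, where the charge on C9 at the transition state of the methyl member, -0.09 e, is more positive than that at the transition state of the methoxy member, -0.14 e. Turning to the two new bonds and the dipole atoms, the two members are about the same in the share of its change in bond order that C5-C2 has made, the share of its change in bond order that O3-C9 has made, the charge on C5 and the charge on O3, all at the transition state. As for the place on the path, the transition state is early in both members.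

Where the step ends, the reaction energy in electronic energy between the separate, relaxed molecules of the two sides at ωB97M-V/def2-TZVP//B3LYP-D3(BJ)/def2-SVP in the gas phase for the methoxy member, -46.2 kcal/mol, is higher than that for the methyl member, -49.5 kcal/mol. The geometry method has its own energies too, and there the barrier in electronic energy above the separated molecules at B3LYP-D3(BJ)/def2-SVP in the gas phase for the methyl member, 10.0 kcal/mol, is lower than that for the methoxy member, 11.4 kcal/mol.

Does the charge on C9 at the transition state go along with the barrier here?

In this pair the lower barrier in electronic energy above the separated molecules at ωB97M-V/def2-TZVP//B3LYP-D3(BJ)/def2-SVP in the gas phase goes with the less negative charge on C9 at the transition state.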